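Question: for the acyl shift `C[C:5](=O)[C:9](N)(N)[C:1](O)=[O:3]>>C[C:5](=O)[O:3][C:1](O)=[C:9](N)N`, how high is the barrier, and how far does the number differ between the levels at which it was evaluated?

Answer. One bond has to be made and one has to be cut: C5-O3 forms and C9-C5 breaks. In the reactant `C[C:5](=O)[C:9](N)(N)[C:1](O)=[O:3]` the acetyl carbon C5 is attached to C9, the carbon that carries the two amino groups and the carboxyl carbon C1. O3 is the doubly bonded oxygen of that carboxyl group. In the product `C[C:5](=O)[O:3][C:1](O)=[C:9](N)N` the acetyl group stands on O3. The neighbouring bonds adjust in the same step: C9-C1 rises to a double bond, and C1-O3 drops to a single bond. At the saddle point the reacting atoms C5, C9, C1 and O3 form a ring of four atoms.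

The geometries of the saddle point and of the minima on both sides were optimised at B3LYP-D3(BJ)/def2-SVP in the gas phase; every other level is a single point on those geometries. As for the convention of the energies, what follows is electronic energy at B3LYP-D3(BJ)/def2-SVP in the gas phase wherever nothing else is named, with each barrier counted from the minimum at the reactant end of the path.

How high is the climb at the geometry's own level, and where does the product end lie? For the shift of the acetyl group the calculation finds a 62.4 kcal/mol barrier in electronic energy above the minimum at the reactant end of the path at B3LYP-D3(BJ)/def2-SVP in the gas phase. The two ends of the path are separated by a 20.7 kcal/mol reaction energy in electronic energy between the minima at the two ends of the path at B3LYP-D3(BJ)/def2-SVP in the gas phase.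

What comes out for the same name with its correction term left off? The single points yield a 62.0 kcal/mol barrier in electronic energy above the minimum at the reactant end of the path at B3LYP/def2-SVP//B3LYP-D3(BJ)/def2-SVP in the gas phase, beside an 18.0 kcal/mol reaction energy in electronic energy between the minima at the two ends of the path at B3LYP/def2-SVP//B3LYP-D3(BJ)/def2-SVP in the gas phase. Against the geometry's own level, in electronic energy in the gas phase, the change from B3LYP-D3(BJ)/def2-SVP to B3LYP/def2-SVP//B3LYP-D3(BJ)/def2-SVP moves the barrier, counted from the minimum at the reactant end of the path, by 0.4 kcal/mol, which counts as about the same.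

What does the next level say? Here the computed values are a 63.9 kcal/mol barrier in electronic energy above the minimum at the reactant end of the path at M06-2X/def2-TZVP//B3LYP-D3(BJ)/def2-SVP in the gas phase and a 17.2 kcal/mol reaction energy in electronic energy between the minima at the two ends of the path at M06-2X/def2-TZVP//B3LYP-D3(BJ)/def2-SVP in the gas phase. For the comparison with the starting level, in electronic energy in the gas phase, the change from B3LYP-D3(BJ)/def2-SVP to M06-2X/def2-TZVP//B3LYP-D3(BJ)/def2-SVP raises the barrier, counted from the minimum at the reactant end of the path, by 1.5 kcal/mol.

One level remains. Its single points give a 65.6 kcal/mol barrier in electronic energy above the minimum at the reactant end of the path at ωB97M-V/def2-TZVP//B3LYP-D3(BJ)/def2-SVP in the gas phase, and for the two ends a 20.4 kcal/mol reaction energy in electronic energy between the minima at the two ends of the path at ωB97M-V/def2-TZVP//B3LYP-D3(BJ)/def2-SVP in the gas phase. Set beside the level of the geometry, in electronic energy in the gas phase, the change from B3LYP-D3(BJ)/def2-SVP to ωB97M-V/def2-TZVP//B3LYP-D3(BJ)/def2-SVP raises the barrier, counted from the minimum at the reactant end of the path, by 3.2 kcal/mol.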